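Take the step as drawn and look, to begin with, at what sits on the reacting atoms: `[CH3:8][OH:9].CC(C)O[C@@H](C)[CH:3]=[O:5]>>[CH2:8]=[O:9].CC(C)O[C@@H](C)[CH2:3][OH:5]`. As drawn, from left to right, this step is an uncatalysed transfer of two hydrogens from an alcohol to a carbonyl group.

What do you have on the left? One molecule is methanol, `[CH3:8][OH:9]`. Its carbon, C8, bears three hydrogens, one of them named H8, and its oxygen, O9, bears H9. The other molecule is an aldehyde, `CC(C)O[C@@H](C)[CH:3]=[O:5]`. Its carbonyl carbon is C3 and its carbonyl oxygen is O5. C3 bears one hydrogen and one carbon neighbour, while O5 is bonded to C3 alone.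

And what sits on that carbon neighbour? You can read off a methyl group, a hydrogen and an ether oxygen that carries an isopropyl group. This neighbour is a stereocentre, and none of its bonds is among those that change.

How many bonds change, then? Six: two form, two break, and two change their order. On the carbon side, H8-C8 breaks and H8-C3 forms, which takes H8 from one carbon to the other. On the oxygen side, O9-H9 breaks and H9-O5 forms, which takes H9 from one oxygen to the other. C8-O9 rises to a double bond, and C3-O5 drops to a single bond.

What is new on the right? Methanol has become formaldehyde, `[CH2:8]=[O:9]`. The aldehyde has become an alcohol, `CC(C)O[C@@H](C)[CH2:3][OH:5]`, in which C3 now bears two hydrogens and O5 bears the former H9.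

Gas phase, electronic energies, barriers from the separated molecules; the geometries come from B3LYP-D3(BJ)/def2-SVP. From M06-2X/def2-TZVP to ωB97M-V/def2-TZVP this step's barrier goes from 27.3 kcal/mol to 28.9 kcal/mol: by +1.6 kcal/mol. Eight of ten of the 92 steps of its class computed alike show a move between +0.9 kcal/mol and +1.6 kcal/mol, with a median of +1.3 kcal/mol: this step lies at the upper edge of that span. In eight of ten or more of these steps the class's median, added to the barrier at M06-2X/def2-TZVP, gave the barrier at ωB97M-V/def2-TZVP to within 0.4 kcal/mol: on a next step of the class computed alike allow for that much. On this step itself 27.3 kcal/mol with the median added gives 28.6 kcal/mol, 0.3 kcal/mol from the 28.9 kcal/mol at ωB97M-V/def2-TZVP: within that allowance; taken as it is, the barrier at M06-2X/def2-TZVP misses that at ωB97M-V/def2-TZVP by 1.6 kcal/mol; this step is itself among the 92 steps counted.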